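`Fc1c(F)c(F)c([CH2:3][C:6]Cl)c(F)c1F`

The left-hand structure holds a benzene ring with five fluorine atoms, one on every ring carbon but the carbon that carries the side chain. That side chain starts at C3, which carries two hydrogens, one of them named H3. C3 is bonded to the ring on one side and to C6 on the other. C6 has two bonds as drawn, one to C3 and one to chlorine, and it carries no hydrogen. The step as drawn is `Fc1c(F)c(F)c([CH2:3][C:6]Cl)c(F)c1F>>Fc1c(F)c(F)c(/[CH:3]=[CH:6]/Cl)c(F)c1F`.

In the right-hand structure C3 carries the ring and one hydrogen, C6 carries the chlorine and the former H3, and a double bond joins the two carbons. One hydrogen changes its carbon: H3-C6 forms and H3-C3 breaks. C3-C6 rises to a double bond. The fluorine atoms, the chlorine and the second hydrogen on C3 stay where the drawing has them.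

As drawn, from left to right, this step is a 1,2-shift of hydrogen in a singlet carbene.

Two conventions apply to every number that comes. Unless something else is named, an energy here is an electronic energy at B3LYP-D3(BJ)/def2-SVP in the gas phase, and a barrier is counted from the minimum at the reactant end of the path. Bond orders are Wiberg bond orders in the IAO basis and charges are IAO charges.

What lengths and bond orders do H3-C6 and H3-C3 have on the climb, and what energy goes with them? 26% into the stretch of the path in which the bonds change, the electronic energy at B3LYP-D3(BJ)/def2-SVP in the gas phase stands at 9.0 kcal/mol above the minimum at the reactant end of the path; H3-C6 is 1.60 Å long (bond order 0.18), H3-C3 is 1.16 Å long (0.72).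

The next question concerns the top of the path. Where does the transition state lie? The transition state comes at 53% of the stretch of the path in which the bonds change. Judged by how far the bond changes have come at the transition state, 45% on average (under 40% early, over 60% late), the transition state is central; the per cent of the stretch says where it lies on the way, which is another measure. Along the path the bonds change in one stage.

How high does the transition state stand above the reactant end of the path? In the calculation the climb comes out as a barrier of 13.3 kcal/mol in electronic energy above the minimum at the reactant end of the path at B3LYP-D3(BJ)/def2-SVP in the gas phase. Beside it stands a barrier of 13.5 kcal/mol in electronic energy above the minimum at the reactant end of the path at ωB97M-V/def2-TZVP//B3LYP-D3(BJ)/def2-SVP in the gas phase.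

Attention now goes back to H3 and to the two carbons C3 and C6. What lengths and bond orders do H3-C6 and H3-C3 have on the way down from the transition state? 70% into the stretch of the path in which the bonds change, the electronic energy at B3LYP-D3(BJ)/def2-SVP in the gas phase stands at 8.6 kcal/mol above the minimum at the reactant end of the path; H3-C6 is 1.22 Å long (bond order 0.67), H3-C3 is 1.45 Å long (0.25).

The point at 70% of that stretch is not the path's end: its energy stands 73.3 kcal/mol above the minimum at the product end of the path. The calculation finds a reaction energy in electronic energy between the minima at the two ends of the path at B3LYP-D3(BJ)/def2-SVP in the gas phase that comes to -64.7 kcal/mol.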